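`C=[CH:2][CH:8](N)[CH2:1][NH:3]C`

A primary amino group sits on C8, C2 is the inner carbon of a vinyl group on C8, and a methyl group sits on N3, the nitrogen bonded to C1: `C=[CH:2][CH:8](N)[CH2:1][NH:3]C>>N[CH:8]=[CH2:1].C=[CH:2][NH:3]C`. In this step a carbon-nitrogen bond forms, a carbon-carbon bond breaks, a carbon-nitrogen bond breaks and a carbon-carbon single bond becomes a double bond; the steps of its class, steps that start from one molecule, taken from two public data sets and computed anew, all share this pattern of bonds between the same elements. In the steps of one class the same bonds change and the same ones share an atom; the members have at most 10 non-hydrogen atoms.

What is the starting molecule? It is a single open-chain diamine. The chain runs from the methylene end of the vinyl group through C2, C8 and C1 to N3. C2 bears one hydrogen, C8 bears one hydrogen and the primary amino group, C1 is a methylene carbon, and N3 bears one hydrogen and the methyl group.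

How are the reacting atoms linked as drawn? C2 and C1 are both bonded to C8, and N3 is bonded to C1. N3 and C2 stand unbonded, with C1 and C8 between them along the chain.

Which bonds change? C1-N3 breaks and C8-C2 breaks. N3-C2 forms, and C8-C1 rises to a double bond. At the saddle point C1, C8, C2 and N3 form a ring of four atoms.

What is new in the products? The step gives two molecules. One has the double bond C8-C1, with the primary amino group on C8 and a methylene end at C1. In the other, N3 bears the vinyl group through C2, beside its methyl group and one hydrogen.

Measured from the minimum at the reactant end of the path, the two barriers share one level, B3LYP-D3(BJ)/def2-SVP in the gas phase, which also gave geometries and harmonic frequencies; in this class one molecule passes through the saddle point. Vibrations keep half a quantum each even at absolute zero: the zero-point energy; its change on the way to the saddle point goes into the barrier. In electronic energy the barrier is 75.1 kcal/mol, with zero-point energy 72.8 kcal/mol: this step's correction comes to -2.3 kcal/mol. -2.6 kcal/mol is the median correction over 387 of the class's steps, and -3.4 kcal/mol to -1.6 kcal/mol holds four in five of them; the step told here lies inside that range. With only the electronic barrier of a further step in hand: take off 2.6 kcal/mol, keep 1.0 kcal/mol as margin; at least four of five counted steps lay inside. On this step the rule predicts 72.5 kcal/mol, the calculation finds 72.8 kcal/mol, 0.3 kcal/mol away, inside the margin.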